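What has to be known about this step, drawn as `C(C)C[c:6]1[cH:9][c:8]([O:5][C:11]([CH:2]=[CH2:7])(C)C)c(Cl)c(O)[c:3]1Oc1c2c([C@@H](CC)OC2=O)c(Cl)c(c1Cl)O>>Oc1c(c(O[C:3]2=[C:6](CCC)[C@@H:9]([C:8](C(=C2O)Cl)=[O:5])[CH2:7][CH:2]=[C:11](C)C)c2c(c1Cl)[C@@H](CC)OC2=O)Cl`? The forecaster thought first of the ring that carries O5. It reasoned that this ring would give up its benzene character in the product. It expected the step to pay for that loss.

This is the Claisen rearrangement of an allyl aryl ether.

In the reactant O5 links the ring carbon C8 to C11, a tertiary carbon with two methyl groups and a vinyl unit made of C2 and C7. C9 is the ring carbon between C8 and C6, and C6 bears the propyl group. In the product C7-C9 has formed, C11-O5 has broken, O5 is a ketone oxygen on C8, C2-C7 has become a single bond, and C2 and C11 are joined by a double bond.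

What would such a step cost, judged from the structures alone? The forecaster reasoned from a simple allyl aryl ether as its base. It argued that the two methyl groups on C11 would weaken the breaking carbon-oxygen bond. It expected them to stabilise the partial positive charge on the allyl fragment and to lower the barrier. Substitution at the end of the allyl unit should help too. Against this, the forecaster assumed that the two methyl groups and the propyl group beside C9 would hinder the approach of C7 a little. The chlorine next to C8 should make the phenoxy fragment a better leaving partner. The hydroxyl and aryloxy groups should have modest effects. The forecaster concluded with a single figure for the barrier.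

And the shape at the transition state? The forecaster pictured a dissociative transition state, an allyl fragment over a phenoxy fragment. It reasoned that the tertiary centre would let the carbon-oxygen bond stretch beyond its length in unsubstituted allyl ethers. It expected the forming C7-C9 bond to be long as well, because bonding at the ring carbon would be less developed than cleavage and the ortho site would resist close approach.

What stands behind the numbers that answer this? The neural network potential OrbMol v2 gave the geometries and energies. The measure is gas-phase electronic energy, from the minimum on the reactant side, except where stated.

How high is the climb? The reactant faces a barrier that comes to 29.8 kcal/mol. The blind forecast of 30.0 kcal/mol for the barrier ended up 0.2 kcal/mol too high. The barrier comes from a single starting conformer.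

What separates the two sides of the step? Next comes a 3.9 kcal/mol reaction energy from start to end of the path.

What of the bonds beside the two that are drawn as made and broken? GFN2-xTB provided the bond orders, of Wiberg's kind. Around C8 the saddle point shows an O5-C8 bond order of 1.46 at the transition state, with a C8-C9 bond order of 1.18. At C6 it has a C9-C6 bond order of 1.27, with a C6-C3 bond order of 1.47. In the allyl unit it has a C2-C11 bond order of 1.41, with a C7-C2 bond order of 1.50.

Now the bond that breaks. The reactant shows C11-O5 at 1.46 Å in the path's first minimum. The saddle point has a C11-O5 bond order of 0.24 at the saddle point, with C11-O5 measuring 2.17 Å in the transition state. The forecast of 2.35 Å for C11-O5 lay 0.18 Å too long.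

One question remains: how close are the two carbons of the new bond? The product shows C7-C9 measuring 1.57 Å at the path's product end. The saddle point has a C7-C9 bond order of 0.31 in the transition state, with C7-C9 at 2.22 Å at the saddle. The forecast of 2.45 Å for C7-C9 ended up 0.23 Å too long. The potential was fitted to ωB97M-V in def2-TZVPD. To agree with DFT on similar steps, the energy of the saddle point was lowered by three tenths of a kcal/mol.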